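The nitro member is `C[Se@@:4]([CH2:6][C:7]([N+](=O)[O-])=[CH2:2])=[O:3]>>C[Se:4][O:3][CH2:2][C:7]([N+](=O)[O-])=[CH2:6]`, and the tert-butoxy member is `CC(C)(C)O[C:7](=[CH2:2])[CH2:6][Se@@:4](C)=[O:3]>>CC(C)(C)O[C:7]([CH2:2][O:3][Se:4]C)=[CH2:6]`. As drawn, from left to right, either reaction is a [2,3]-sigmatropic rearrangement of an allylic sulfoxide or selenoxide (the Mislow-Evans type).

The single change between the two structures is the group on C7: a nitro group in the nitro member, and a tert-butoxy group, joined through its oxygen, in the tert-butoxy member. Otherwise each reactant is the same allylic methyl selenoxide. The selenium atom Se4 carries a methyl group and is doubly bonded to the oxygen O3. Se4 is joined through the methylene carbon C6 to C7, which is doubly bonded to the terminal methylene carbon C2. In both reactions the bond C2-O3 forms and the bond C6-Se4 breaks. C2-C7 drops to a single bond, C7-C6 rises to a double bond, and Se4-O3 drops to a single bond. At the transition state the reacting atoms C2, C7, C6, Se4 and O3 form a ring of five atoms. The varied group stands on C7, the middle carbon of the allyl unit, directly bonded to C2 and to C6, the carbons at which a bond forms and a bond breaks. In each product C6 is the terminal methylene carbon, and C2 carries O3, which is singly bonded to Se4 and its methyl group.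

Which barrier is the lower is said only for gaps over 1.0 kcal/mol; electronic energy and the gas phase hold for every barrier here; the geometries come from B3LYP-D3(BJ)/def2-SVP for both levels; for either member a barrier is the height above the reactant at its lowest located minimum. At B3LYP/def2-SVP, the nitro member has a barrier of 6.7 kcal/mol and the tert-butoxy member one of 15.2 kcal/mol; the gap is 8.5 kcal/mol, and the lower barrier is the nitro member's. At B3LYP-D3(BJ)/def2-SVP one finds a barrier of 6.0 kcal/mol for the nitro member and of 13.4 kcal/mol for the tert-butoxy member: the nitro member has the lower one, by 7.4 kcal/mol. Set against B3LYP/def2-SVP, B3LYP-D3(BJ)/def2-SVP moves the nitro member's barrier by -0.7 kcal/mol and the tert-butoxy member's by -1.8 kcal/mol; the gap, the tert-butoxy member's barrier less the nitro member's, goes from +8.5 kcal/mol to +7.4 kcal/mol: a move of 1.1 kcal/mol. With 156 pairs of 125 reactions of this class counted, the same change of level moves a barrier by 0.9 kcal/mol in the median and a pair's gap by 0.5 kcal/mol, sizes without sign; eight of ten gaps move by 1.6 kcal/mol or less; among the 88 pairs with a called gap at B3LYP/def2-SVP the order is the same at B3LYP-D3(BJ)/def2-SVP for 72, the other way round for none and too close to call for 16; this pair is among those counted. As for a further pair of this class, the estimate of the gap at B3LYP-D3(BJ)/def2-SVP is the gap at B3LYP/def2-SVP, to within 1.6 kcal/mol in eight cases of ten; a single barrier moves further, though by less than twice as much: 0.9 kcal/mol in the median against 0.5 kcal/mol; these numbers are on the change of level alone, not on how true either level is. Worked on this pair: a move of 1.1 kcal/mol, within the 1.6 kcal/mol that eight of ten keep; the pair's order holds: the nitro member has the lower barrier at B3LYP/def2-SVP and at B3LYP-D3(BJ)/def2-SVP.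

How often such an estimate holds was counted on some computed cases of the class; for further cases it may hold less often.

With the geometries unchanged, a better level, ωB97M-V/def2-TZVP, gives barriers of 11.8 kcal/mol for the nitro member and 23.6 kcal/mol for the tert-butoxy member.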